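`Fc1c(F)c(F)c(/[CH:3]=[CH:1]/[O:5][CH2:9][C:7]#[CH:8])c(F)c1F`

C3-C8 forms in the reaction `Fc1c(F)c(F)c(/[CH:3]=[CH:1]/[O:5][CH2:9][C:7]#[CH:8])c(F)c1F>>Fc1c(F)c(F)c([C@@H:3]([CH:8]=[C:7]=[CH2:9])[CH:1]=[O:5])c(F)c1F`. O5-C9 breaks in the same step. The step drawn here, read from left to right, is a propargyl Claisen-type [3,3]-sigmatropic rearrangement to an allene.

The left side is a single open-chain ether. Its oxygen, O5, has two carbon partners: C1, a vinylic carbon, and C9, a methylene carbon. C1 carries one hydrogen and is double-bonded to C3, and C3 carries one hydrogen and a pentafluorophenyl group. As drawn, that aryl group and O5 stand trans across the C3-C1 double bond. C9 is joined to C7, and C7 is triply bonded to C8, which carries one hydrogen, giving a terminal alkyne. Read in the order C3, C1, O5, C9, C7, C8, these six atoms form an unbranched chain. The ends of that chain are the partners of the new bond, and the bond that breaks is its middle link.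

The right side is an aldehyde that bears an allene on the carbon next to its carbonyl group. C1-O5 rises to a double bond, which makes C1 the aldehyde carbon, and C3-C1 drops to a single bond. C3 bears four different groups: a hydrogen, the pentafluorophenyl group, the aldehyde carbon C1 and the allene carbon C8. It is a stereocentre, drawn with one configuration. C9-C7 rises to a double bond and C7-C8 drops to a double bond. C7 is the middle carbon of the allene, with C9 as its methylene end and C8 as its substituted end.

The geometries come from B3LYP-D3(BJ)/def2-SVP and stay the same at both levels; all energies are electronic energies in the gas phase; reaction energies are differences between the reactant and the product, each at its lowest located minimum. This step's reaction energy is -17.4 kcal/mol at B3LYP/def2-SVP and -19.6 kcal/mol at B3LYP-D3(BJ)/def2-SVP; that is a shift of -2.2 kcal/mol. In this class, with 197 steps counted, shifts run from -3.2 kcal/mol to -0.1 kcal/mol in eight cases of ten, with a median of -1.7 kcal/mol; this step, one of those counted, lies inside that span. On a further step of the class, take 1.7 kcal/mol off the value at B3LYP/def2-SVP, and the result estimates its reaction energy at B3LYP-D3(BJ)/def2-SVP, give or take 1.6 kcal/mol, that span's farthest reach from its median; that margin is on the change of level alone. This step by the rule: -17.4 kcal/mol less 1.7 kcal/mol comes to -19.1 kcal/mol; the value computed at B3LYP-D3(BJ)/def2-SVP is -19.6 kcal/mol; 0.5 kcal/mol apart, inside the margin.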